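How far along its path does the saddle point of this step lie, and where does that place the step among others of its class? At the reactant end of the path, before any bond has started to change, there are two separate molecules, and the reaction as drawn is `CC[N:9]=[N+:5]=[N-:1].COC(=O)[C:4]#[C:2]C(F)(F)F>>CC[n:9]1[n:5][n:1][c:2](C(F)(F)F)[c:4]1C(=O)OC`. The step drawn here, read from left to right, is a 1,3-dipolar cycloaddition of an azide to an alkyne.

The azide is `CC[N:9]=[N+:5]=[N-:1]`, a chain of three nitrogen atoms drawn with two double bonds. N9 carries the ethyl group, attached through its methylene carbon. N5 is the middle atom of the chain and bears the formal positive charge. N1 is the terminal atom, bears the formal negative charge and has no substituent. The alkyne is `COC(=O)[C:4]#[C:2]C(F)(F)F`, with a triple bond between C4 and C2. C4 carries the methyl ester group, attached through the carbonyl carbon of the ester. C2 carries the trifluoromethyl group, attached through the carbon that holds the three fluorine atoms. Neither alkyne carbon bears a hydrogen.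

The two ends of the azide chain meet the two ends of the triple bond. N9-C4 forms as a new bond, and N1-C2 forms as a new bond in the same step. These are the two bonds that form, and no bond breaks as drawn. C4-C2, a triple bond in the alkyne, stands as a ring bond in the product. N5-N1, part of the azide chain, is a ring bond there too.

The product is `CC[n:9]1[n:5][n:1][c:2](C(F)(F)F)[c:4]1C(=O)OC`, a triazole with a ring of five atoms, three of them nitrogen and two of them carbon. Going round that ring from N9, the atoms are N5, N1, C2 and C4, and C4 closes back onto N9. The ethyl group stays on N9, the methyl ester group on C4 and the trifluoromethyl group on C2. In the product the ethyl group and the ester group therefore stand on neighbouring ring atoms, while the trifluoromethyl group stands on the carbon bonded to N1.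

At B3LYP-D3(BJ)/def2-SVP in the gas phase: electronic energies, counted from the complex of the two partners; a bond's progress is the share made of its change in Wiberg bond order between the path's two ends. The step has a barrier of 15.4 kcal/mol and a reaction energy of -76.3 kcal/mol. The saddle point has N9-C4 at 2.18 Å (bond order 0.27) and N1-C2 at 2.17 Å (bond order 0.29). 21%: so far, on the mean, the two forming bonds have come at the saddle point; over 145 steps of the class, computed alike, the median is 22%, and the middle eight tenths run from 21% to 24%: this step lies at the lower edge of that span, within a point of its end. Up to a reaction energy of -66.6 kcal/mol, their median, these steps make up the more downhill half, with saddle points at a median of 21%; the other half at 22%: within a point of each other: in this class the two halves do not part; this step is of the more downhill half. The 87 classes computed alike, cut in three by their median reaction energies: in the most downhill third (-107.9 kcal/mol to -31.5 kcal/mol) the classes' saddle points lie at a median of 27%, in the middle third at 39%, in the third at the uphill end (-9.5 kcal/mol to +39.7 kcal/mol) at 51%; this step's class, at -66.6 kcal/mol, is of the first third; for related steps textbooks know this direction, the more downhill the earlier the saddle point, as the Hammond postulate. In this step's class the bonds have come within 2 points of the class's median in eight of ten or more of the steps: so much to allow for on a next step of the class.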